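`C=[C:7](C[C:9](C)=[O:3])[C:6](N)=O`

For the one-molecule step drawn here, which bonds change, what does its barrier come to in two kinds of calculation on one set of geometries, and what allowance applies to a next step of its class? In the reactant, the alkene carbon C7 bears a methylene end on its double bond, the amide carbon C6, and a methylene link to the ketone carbon C9, which also bears a methyl group and the ketone oxygen O3. The step as drawn is `C=[C:7](C[C:9](C)=[O:3])[C:6](N)=O>>C=[C:7]1C[C@@:9]1(C)[O:3][C:6](N)=O`. In this step a carbon-carbon bond forms, a carbon-oxygen bond forms, a carbon-carbon bond breaks and a carbon-oxygen double bond becomes a single bond; the steps of its class, steps that start from one molecule, taken from two public data sets and computed anew, all share this pattern of bonds between the same elements. Membership goes by the changing bonds and by which of them share an atom, not by what else the molecule bears; the largest member has 10 non-hydrogen atoms. Four atoms carry the change: C6, C7, C9 and O3. C6-C7 breaks, which parts the amide carbon from the alkene carbon. C6-O3 forms, and C9-O3 drops to a single bond. C9-C7 forms. At the saddle point the reacting atoms form a ring of four atoms. The product `C=[C:7]1C[C@@:9]1(C)[O:3][C:6](N)=O` contains a new ring of three carbon atoms: C7, the methylene link and C9. In it, C7 bears C9 in place of C6, and C9 now bears O3 by a single bond. O3 joins C9 to C6, and C6 now belongs to a carbamate group.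

Electronic energies in the gas phase, barriers from the minimum at the reactant end of the path; both levels on geometries from B3LYP-D3(BJ)/def2-SVP. Between B3LYP-D3(BJ)/def2-SVP and ωB97M-V/def2-TZVP this step's barrier moves by +0.4 kcal/mol: from 92.3 kcal/mol to 92.7 kcal/mol. Among the 119 steps of its class computed alike the median move is -0.3 kcal/mol; between -3.0 kcal/mol and +3.2 kcal/mol lie eight of ten: this step lies inside that span. The class's median move is small, -0.3 kcal/mol, so it is the allowance that counts; take the barrier at B3LYP-D3(BJ)/def2-SVP of a next step computed alike and add the median of its class; the barrier at ωB97M-V/def2-TZVP should lie within 3.5 kcal/mol of that: the sum lay that near in eight of ten or more of the steps counted. With nothing added this step's barrier at B3LYP-D3(BJ)/def2-SVP lies 0.4 kcal/mol from the one at ωB97M-V/def2-TZVP; the class's median brings it to 92.0 kcal/mol, which is 0.7 kcal/mol off: within the allowance; on this step the median added makes the miss larger, not smaller. The 119 steps counted include this step.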